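Which groups sit on or next to the reacting atoms in `COC(=O)C[N+:5](=[CH2:1])[O-:9].O=C1OC[CH:8]=[CH:6]1>>COC(=O)C[N:5]1[CH2:1][C@H:8]2COC(=O)[C@H:6]2[O:9]1`?

The step drawn here, read from left to right, is a 1,3-dipolar cycloaddition of a nitrone to an alkene.

What does the dipole carry? In `COC(=O)C[N+:5](=[CH2:1])[O-:9]`, C1 is a methylene end, double-bonded to N5, and N5 bears a formal positive charge. O9 stands on N5 with a formal negative charge. The third substituent on N5 is a methylene group that carries a methyl ester.

And the alkene? `O=C1OC[CH:8]=[CH:6]1` is a lactone with a ring of five atoms, and C6 and C8 are its two alkene carbons, each bearing one hydrogen. C6 stands next to the ring's carbonyl carbon. C8 stands next to the ring's methylene group, which is joined to the ring oxygen.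

Which bonds change? Two bonds form: C1-C8 and O9-C6. C1-N5 drops to a single bond, and C8-C6 drops to a single bond.

What is new in the product? `COC(=O)C[N:5]1[CH2:1][C@H:8]2COC(=O)[C@H:6]2[O:9]1` holds a new ring of five atoms, made up of N5, C1, C8, C6 and O9, which shares C8-C6 with the lactone. C8 now bears C1 and C6 now bears O9, each as a stereocentre with one hydrogen. N5 and O9 carry no formal charge.

B3LYP-D3(BJ)/def2-SVP, gas phase, for energies, geometries and harmonic frequencies alike; in this class two molecules meet at the saddle point, and both barriers count from the separated molecules.

Vibrations keep half a quantum each even at absolute zero: the zero-point energy; its change on the way to the saddle point goes into the barrier.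

In electronic energy the barrier is 4.5 kcal/mol, with zero-point energy 6.3 kcal/mol: this step's correction comes to +1.8 kcal/mol.

Counted over 319 of the class's steps, the correction has a median of +1.6 kcal/mol; the middle four fifths reach from +1.2 kcal/mol to +1.9 kcal/mol; the step told here lies inside that range.

With 1.6 kcal/mol added, the electronic barrier met the barrier with zero-point energy within 0.4 kcal/mol in at least four of five counted steps; the same serves for a further step of the class.

Checked on this step itself: 6.1 kcal/mol from the rule, 6.3 kcal/mol from the calculation, a distance of 0.2 kcal/mol, inside the margin.

How often such an estimate holds was counted on some computed cases of the class; for further cases it may hold less often.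

On the same geometries the more reliable ωB97M-V/def2-TZVP gives this step an electronic barrier of 11.5 kcal/mol.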